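Start with what the forecaster could see: the structures on both sides of the arrow, the bonds that change, the level and the medium. And what could it not see? Any number from the calculation. Put yourself in its seat for a moment and look at the reactant, `FC(F)[CH:6]1[CH:7]=[CH:5][CH2:11][CH:9]=[CH:4]1`. You have a ring of six carbons. C6 carries H6 and the difluoromethyl group, C11 carries H11, and these two carbons sit opposite each other in the ring. The two double bonds as drawn are C7-C5 and C9-C4. On the right of the arrow you find `FC(F)c1ccccc1` and `[H][H]`.

The step drawn here, read from left to right, is a loss of dihydrogen from a cyclohexa-1,4-diene to an arene.

What has to happen? H6-H11 forms, while H6-C6 and C11-H11 break, and the six ring carbons end up in the arene ring drawn on the right. Now, what would you say about the height of this step and the look of its saddle point? The forecaster reasoned that six electrons would shift in a closed loop. It expected a single transition state with both carbon-hydrogen bonds partly broken and the new bond between the hydrogens partly made. The forecaster thought the gain from forming the arene would be real. It also reasoned that the step would be close to thermoneutral, since a strong bond between the two hydrogens would replace two carbon-hydrogen bonds. The ring was thought to need folding to bring the hydrogens within bonding distance. The forecaster concluded that these demands would fix the barrier. The difluoromethyl group was expected to leave that barrier at the value of the bare parent ring.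

What about the geometry? The forecaster reasoned that the group should make H6-C6 slightly easier to stretch than C11-H11. It therefore expected H6-C6 to be somewhat longer than C11-H11 at the saddle point. The forecaster inferred that a step close to thermoneutral should have a central transition state.

Now leave the forecast behind and open the calculation. How high is the climb?

Barriers are counted from the minimum at the reactant end of the path; unless something else is named they are given in electronic energy, in the gas phase, at ωB97M-V/def2-TZVP//B3LYP-D3(BJ)/def2-SVP. The barrier in electronic energy above the minimum at the reactant end of the path in the gas phase, always with the saddle point and the minima on both sides as optimised at B3LYP-D3(BJ)/def2-SVP, comes to 47.9 kcal/mol at B3LYP-D3(BJ)/def2-SVP, 50.6 kcal/mol at B3LYP-D3(BJ)/6-31G(d), 53.3 kcal/mol at M06-2X/6-31G(d), 53.4 kcal/mol at ωB97X-D/6-311+G(d,p) and 51.6 kcal/mol at ωB97M-V/def2-TZVP. The blind forecast of 45.0 kcal/mol for the barrier in electronic energy above the minimum at the reactant end of the path at ωB97M-V/def2-TZVP//B3LYP-D3(BJ)/def2-SVP in the gas phase was 6.6 kcal/mol too low. The step as a whole comes with a reaction energy in electronic energy between the minima at the two ends of the path at ωB97M-V/def2-TZVP//B3LYP-D3(BJ)/def2-SVP in the gas phase that comes to 2.1 kcal/mol.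

Next, the two bonds that break. On the substituted carbon, the calculation has H6-C6 measuring 1.11 Å at the reactant end of the path and H6-C6 measuring 1.50 Å at the transition state. The forecast of 1.47 Å for H6-C6 was 0.03 Å too short, which counts as a hit. Across the ring, you find C11-H11 measuring 1.11 Å at the reactant end of the path and C11-H11 measuring 1.50 Å at the transition state. The forecast of 1.43 Å for C11-H11 was 0.07 Å too short, which counts as a hit. Set the two side by side: H6-C6 at the transition state, 1.50 Å, and C11-H11, 1.50 Å, are about the same.

And the new bond between the hydrogens? The optimised structures give H6-H11 measuring 1.03 Å at the transition state and H6-H11 measuring 0.76 Å at the product end of the path.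

How far has each bond come at the saddle point? You need a scale for that: bond orders are Wiberg bond orders in the IAO basis and charges are IAO charges, at B3LYP-D3(BJ)/def2-SVP. For the three bonds to hydrogen, the computed values are H6-H11 with a bond order of 0.43 at the transition state, H6-C6 with a bond order of 0.45 and C11-H11 with a bond order of 0.46. Inside the ring you read C6-C7 with a bond order of 1.17, C5-C11 with a bond order of 1.19 and C7-C5 with a bond order of 1.71. What do the two hydrogens carry? The calculation has 0.15 e on H6 at the reactant end of the path and 0.04 e on H6 at the transition state. The other hydrogen shows 0.14 e on H11 at the reactant end of the path and 0.04 e on H11 at the transition state.

Now put each bond on its own way from start to finish. H6-H11 has covered 43% of the way to its product bond order. H6-C6 has covered 51% of the way to its product bond order, and C11-H11 has covered 50% of the way to its product bond order. H6-C6 and C11-H11 are about equally far along at the transition state. What does the path do as a whole? Along the path the bonds change in one stage, and along the path H6-C6 and C11-H11 change together. The saddle point has a synchronicity of 0.95 at the transition state. The three forming and breaking bonds have made 48% of their change in bond order on average at the transition state. The blind forecast that the transition state would be central holds: the saddle point is central.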